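Start with what sits on the reacting atoms. The sulfine `CC(C)/[CH:4]=[S+:3]/[O-:7]` has an isopropyl group on its carbon C4, sulfur S3 in the middle and oxygen O7 at the other end. It meets two alkenes, `[CH2:5]=[CH:9]C(=O)N(C)C` and `[CH2:5]=[CH:9]c1cccs1`. Each has a bare methylene end, C5, and a carbon C9 that carries the one group that differs: a dimethylcarbamoyl group in the first alkene, a 2-thienyl ring in the second. For the first alkene the reaction as drawn is `CC(C)/[CH:4]=[S+:3]/[O-:7].CN(C)C(=O)[CH:9]=[CH2:5]>>CC(C)[C@@H:4]1[S:3][O:7][CH2:5][C@H:9]1C(=O)N(C)C`. C4-C9 forms and O7-C5 forms, and the ring that closes holds C4, S3, O7, C5 and C9, five atoms in all. The change sits on C9, an atom that gains a bond, and next to C5, which gains one too.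

The forecaster reasoned that C4 would be the electrophilic end of the sulfine and O7 the nucleophilic end. It expected the carbonyl of the dimethylcarbamoyl group to draw on the double bond, leaving C5 electron-poor for O7 to reach. C9 should then bond to C4 with its developing charge spread onto the carbonyl. The forecaster thought the 2-thienyl ring would donate into the double bond, which would set the nucleophilic O7 against a nucleophilic C5. It also argued, mistakenly, that this ring would do nothing to lower the empty orbital of the alkene; conjugation with the ring does lower that orbital. The forecaster concluded that the dimethylcarbamoyl member would have the lower barrier, and it guessed the size of the gap as well.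

Unless something else is named, an energy here is an electronic energy at ωB97M-V/def2-TZVP on geometries from B3LYP-D3(BJ)/def2-SVP in the gas phase, and a barrier is counted from the separated molecules. The blind forecast that the dimethylcarbamoyl member would have the lower barrier holds: the barrier in electronic energy above the separated molecules at ωB97M-V/def2-TZVP//B3LYP-D3(BJ)/def2-SVP in the gas phase for the 2-thienyl member, 20.2 kcal/mol, is higher than that for the dimethylcarbamoyl member, 17.8 kcal/mol. On the size of the gap, the blind forecast of 2.5 kcal/mol for the gap by which the dimethylcarbamoyl member would lie below the other, both barriers taken in electronic energy above the separated molecules at ωB97M-V/def2-TZVP//B3LYP-D3(BJ)/def2-SVP in the gas phase, came out 0.1 kcal/mol too large, which counts as a hit. Between the two alkenes, the barrier in electronic energy above the separated molecules at ωB97M-V/def2-TZVP//B3LYP-D3(BJ)/def2-SVP in the gas phase of the 2-thienyl member lies 2.4 kcal/mol above that of the dimethylcarbamoyl member.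

Next come the two transition states, each exo, with the reacting atoms in a ring of five. The bond orders are of Wiberg's kind, in the IAO basis and the charges are IAO charges, at B3LYP-D3(BJ)/def2-SVP. The group stands on C9, the atom to read off here. The charge on C9 at the transition state of the dimethylcarbamoyl member, -0.22 e, is more negative than that at the transition state of the 2-thienyl member, -0.19 e. At the oxygen end of the sulfine, the two structures carry -0.69 e on O7 at the transition state of the dimethylcarbamoyl member and -0.67 e on O7 at the transition state of the 2-thienyl member.

How evenly do the new bonds C4-C9 and O7-C5 grow in each member? At the transition state of the dimethylcarbamoyl member, O7-C5 and C4-C9 are about equally far along. Across the pair, the synchronicity at the transition state of the 2-thienyl member, 0.87, is smaller than that at the transition state of the dimethylcarbamoyl member, 0.97. The two members are about the same in the mean share of their change in bond order that the two forming bonds have made, the charge on C4 and the charge on C5, all at the transition state. On the place along the path, the transition state is early in both members.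

Once the ring is closed, the reaction energy in electronic energy between the separate, relaxed molecules of the two sides at ωB97M-V/def2-TZVP//B3LYP-D3(BJ)/def2-SVP in the gas phase for the 2-thienyl member, -33.1 kcal/mol, is higher than that for the dimethylcarbamoyl member, -36.6 kcal/mol. Last comes a second pair of barriers: the barrier in electronic energy above the separated molecules at B3LYP-D3(BJ)/def2-SVP in the gas phase for the dimethylcarbamoyl member, 5.6 kcal/mol, is lower than that for the 2-thienyl member, 8.3 kcal/mol.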